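`C[N+:5](C)([O-:1])[CH:6]1CC[CH2:7]1`

The bonds to be made and broken are H7-O1, H7-C7 and C6-N5, in the reaction drawn as `C[N+:5](C)([O-:1])[CH:6]1CC[CH2:7]1>>C[N:5](C)[OH:1].C1C[CH:7]=[CH:6]1`. As drawn, from left to right, this step is a Cope elimination. The reactant `C[N+:5](C)([O-:1])[CH:6]1CC[CH2:7]1` is an amine oxide of cyclobutane, one neutral molecule with formal charges on two neighbouring atoms: plus on N5, minus on O1. N5 bears two methyl groups, O1 and the ring carbon C6. The neighbouring ring carbon C7 bears H7, and the other two ring atoms are methylene groups. The oxygen O1 takes H7 from C7: H7-O1 forms and H7-C7 breaks. C6-N5 breaks in the same step, and two molecules result. In the hydroxylamine `C[N:5](C)[OH:1]`, N5 and O1 carry no formal charge, and O1 bears the former H7. In cyclobutene `[CH:7]1=[CH:6]CC1`, C7-C6 rises to a double bond, and C6 and C7 each bear one hydrogen. Both barriers start from the reactant at its lowest located minimum; B3LYP-D3(BJ)/def2-SVP is the level of geometries, harmonic frequencies and energies alike; the gas is ideal, 1 atm, 298.15 K; in this class one molecule passes through the saddle point. A free energy of activation holds more than the electronic barrier: the changes in zero-point energy and thermal enthalpy, and the entropy change times minus the temperature. This step shows 26.1 kcal/mol as electronic barrier and 21.1 kcal/mol in free energy, hence a correction of -5.0 kcal/mol. Taken alone the entropy term amounts to -0.6 kcal/mol; with one molecule, translation is kept and rotation nearly so, and what changes is vibration. The median of the corrections over 86 counted steps of this class is -4.5 kcal/mol; between -5.5 kcal/mol and -3.5 kcal/mol lie four of five; the step told here lies inside that range. Take 4.5 kcal/mol off a further step's electronic barrier to estimate its barrier in free energy; of the class's counted steps at least four in five lay within the margin, 1.0 kcal/mol. Applied here the rule yields 21.6 kcal/mol, the calculation 21.1 kcal/mol; that leaves 0.5 kcal/mol, which is inside the margin. This step's electronic barrier is better taken from ωB97M-V/def2-TZVP, which on the same geometries gives 34.6 kcal/mol.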